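Both paths begin from the same two molecules. One is `O=C1CC[N+:7](=[CH2:4])[N-:3]1`, a five-membered ring with a carbonyl group. N3, next to the carbonyl carbon, carries the formal negative charge. N7, its neighbour in the ring, carries the formal positive charge and a double bond to the methylene end C4. The other molecule is `CCOC[C:6]#[CH:2]`, an alkyne whose terminal carbon C2 bears a hydrogen and whose inner carbon C6 bears the ethoxymethyl group.

In both paths two bonds form, one at C4 and one at N3, and C4-N7 drops to a single bond. C2-C6, drawn triple, stands double in the product. The two ring nitrogens stay bonded to each other, and a second ring closes on them.

The fork lies in which alkyne carbon goes to which end. In `O=C1CC[N+:7](=[CH2:4])[N-:3]1.CCOC[C:6]#[CH:2]>>CCOC[C:6]1=[CH:2][CH2:4][N:7]2CCC(=O)[N:3]21`, the substituted carbon at nitrogen path, C4-C2 and N3-C6 form, and the product is `CCOCC1=CCN2CCC(=O)N12`. In `O=C1CC[N+:7](=[CH2:4])[N-:3]1.CCOC[C:6]#[CH:2]>>CCOC[C:6]1=[CH:2][N:3]2C(=O)CC[N:7]2[CH2:4]1`, the substituted carbon at carbon path, C4-C6 and N3-C2 form, and the product is `CCOCC1=CN2C(=O)CCN2C1`. Three things are open. How far have the new bonds come at each transition state? How high is each barrier above the separated molecules? And does the calculation tell the two paths apart?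

Take the orientation that puts C6 on N3. The optimised structure has lengths of 2.14 Å for C4-C2 and 2.42 Å for N3-C6 at the transition state of the substituted carbon at nitrogen path. How far has each bond come? Here bond orders are Wiberg bond orders in the IAO basis, at B3LYP-D3(BJ)/def2-SVP. C4-C2 has made 35% of its change in bond order at the transition state of the substituted carbon at nitrogen path, and N3-C6 has made 19% of its change in bond order.

Now the orientation that puts C6 on C4. The calculation shows lengths of 2.20 Å for C4-C6 and 2.23 Å for N3-C2 at the transition state of the substituted carbon at carbon path. On the same measure, C4-C6 has made 32% of its change in bond order, and N3-C2 has made 25% of its change in bond order.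

Both structures are in hand, and the next question is their height. Energies are given in electronic energy at ωB97M-V/def2-TZVP//B3LYP-D3(BJ)/def2-SVP in the gas phase and a barrier is counted from the separated molecules, unless something else is named. For these two transition states, the barrier in electronic energy above the separated molecules at ωB97M-V/def2-TZVP//B3LYP-D3(BJ)/def2-SVP in the gas phase on the substituted carbon at nitrogen path, 8.8 kcal/mol, and that on the substituted carbon at carbon path, 8.2 kcal/mol, are about the same.

Can the two paths be told apart on this energy? The barrier in electronic energy above the separated molecules at ωB97M-V/def2-TZVP//B3LYP-D3(BJ)/def2-SVP in the gas phase of the substituted carbon at carbon path and that of the substituted carbon at nitrogen path lie 0.6 kcal/mol apart, which counts as about the same. The substituted carbon at carbon path and the substituted carbon at nitrogen path lie too close to name a winner.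

Where do the transition states stand along their paths? The transition state is early in both paths.

And how do the two new bonds of the orientation with C6 on N3 stand against each other? At the transition state of the substituted carbon at nitrogen path, N3-C6 is less advanced than C4-C2.

How do the two products stand against the separated molecules? The reaction energy in electronic energy between the separate, relaxed molecules of the two sides at ωB97M-V/def2-TZVP//B3LYP-D3(BJ)/def2-SVP in the gas phase on the substituted carbon at nitrogen path, -60.8 kcal/mol, and that on the substituted carbon at carbon path, -60.6 kcal/mol, are about the same.

And the barriers at the level used for the geometries? The barrier in electronic energy above the separated molecules at B3LYP-D3(BJ)/def2-SVP in the gas phase on the substituted carbon at nitrogen path, 3.0 kcal/mol, and that on the substituted carbon at carbon path, 3.5 kcal/mol, are about the same.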